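In `O=[S:6]1(=O)[CH2:1][CH:8]=[CH:10][C:4](C2CC2)=[CH:9][CH2:7]1` the sulfur S6 carries two oxygens and sits in a seven-membered ring between two methylene carbons, C1 and C7. C1 is joined to C8 and C7 to C9, each of these next atoms being part of a ring double bond, and a cyclopropyl group stands on C4, the carbon that links the two double bonds through C10 and C9. The step as drawn is `O=[S:6]1(=O)[CH2:1][CH:8]=[CH:10][C:4](C2CC2)=[CH:9][CH2:7]1>>O=[S:6]=O.C1CC1/[C:4](=[CH:10]/[CH:8]=[CH2:1])[CH:9]=[CH2:7]`. The step drawn here, read from left to right, is a cheletropic loss of sulfur dioxide from a 2,7-dihydrothiepine 1,1-dioxide to a hexa-1,3,5-triene whose middle double bond is cis along the chain. C1-S6 and C7-S6 break. C1-C8, C10-C4 and C9-C7 each rise to a double bond, while C8-C10 and C4-C9 each drop to a single bond.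

From these structures one would expect both carbon-sulfur bonds to stretch together at one roughly symmetric saddle point. The forecaster reasoned that the seven-membered ring would shed some tension as it opened. It judged that the flexible ring should let sulfur dioxide leave in a comfortable motion. One would also expect the cyclopropyl group to donate slightly into the growing triene and to ease the transition state a little. The forecaster concluded that this loss should be easier than the same loss from a five-membered ring giving a diene. For the reaction energy, the forecaster reasoned that two sigma bonds would be lost and only one pi bond gained. It expected the step to stay uphill in electronic energy, with the extended conjugation and the cyclopropyl group trimming the cost.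

Barriers are counted from the reactant at its lowest located minimum; unless something else is named they are given in electronic energy, in the gas phase, at ωB97M-V/def2-TZVP//B3LYP-D3(BJ)/def2-SVP. The calculation puts the step at a 37.7 kcal/mol barrier in electronic energy above the reactant at its lowest located minimum at ωB97M-V/def2-TZVP//B3LYP-D3(BJ)/def2-SVP in the gas phase. The blind forecast of 26.0 kcal/mol for the barrier in electronic energy above the reactant at its lowest located minimum at ωB97M-V/def2-TZVP//B3LYP-D3(BJ)/def2-SVP in the gas phase came out 11.7 kcal/mol too low.

The same saddle point can be quoted in other kinds of energy. With zero-point energy included, the step has a 35.0 kcal/mol barrier in electronic energy with zero-point energy above the reactant at its lowest located minimum at ωB97M-V/def2-TZVP//B3LYP-D3(BJ)/def2-SVP in the gas phase. The enthalpy scale shows a 35.6 kcal/mol barrier in enthalpy above the reactant at its lowest located minimum at ωB97M-V/def2-TZVP//B3LYP-D3(BJ)/def2-SVP in the gas phase. Free energy brings a 34.0 kcal/mol barrier in free energy (harmonic, 1 atm) above the reactant at its lowest located minimum at ωB97M-V/def2-TZVP//B3LYP-D3(BJ)/def2-SVP in the gas phase. In the treatment of low modes after Grimme, each vibration's entropy lies between that of a harmonic oscillator and that of a free rotor, closer to the rotor the softer the vibration, while zero-point energy and enthalpy stay harmonic. That treatment gives a 34.2 kcal/mol barrier in free energy (low modes after Grimme, 1 atm) above the reactant at its lowest located minimum at ωB97M-V/def2-TZVP//B3LYP-D3(BJ)/def2-SVP in the gas phase. A change of standard state gives a 34.0 kcal/mol barrier in free energy (harmonic, 1 M) above the reactant at its lowest located minimum at ωB97M-V/def2-TZVP//B3LYP-D3(BJ)/def2-SVP in the gas phase and a 34.2 kcal/mol barrier in free energy (low modes after Grimme, 1 M) above the reactant at its lowest located minimum at ωB97M-V/def2-TZVP//B3LYP-D3(BJ)/def2-SVP in the gas phase.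

The geometries can also stay fixed while the level of theory changes. On the geometries optimised at B3LYP-D3(BJ)/def2-SVP, the saddle point's and those of the minima on both sides, the barrier in electronic energy above the reactant at its lowest located minimum in the gas phase comes to 20.3 kcal/mol at B3LYP-D3(BJ)/def2-SVP, 21.2 kcal/mol at B3LYP/6-31G(d), 25.3 kcal/mol at B3LYP-D3(BJ)/def2-TZVP, 34.6 kcal/mol at M06-2X/def2-TZVP and 37.7 kcal/mol at ωB97M-V/def2-TZVP. Each of the other levels can then be held against the level of the geometries, one at a time. In electronic energy in the gas phase, the change from B3LYP-D3(BJ)/def2-SVP to B3LYP/6-31G(d)//B3LYP-D3(BJ)/def2-SVP moves the barrier, counted from the reactant at its lowest located minimum, by 0.9 kcal/mol, which counts as about the same. In the next comparison, in electronic energy in the gas phase, the change from B3LYP-D3(BJ)/def2-SVP to B3LYP-D3(BJ)/def2-TZVP//B3LYP-D3(BJ)/def2-SVP raises the barrier, counted from the reactant at its lowest located minimum, by 5.0 kcal/mol. In a third comparison, in electronic energy in the gas phase, the change from B3LYP-D3(BJ)/def2-SVP to M06-2X/def2-TZVP//B3LYP-D3(BJ)/def2-SVP raises the barrier, counted from the reactant at its lowest located minimum, by 14.3 kcal/mol.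

The step leads to the triene and sulfur dioxide. The path ends on a reaction energy in electronic energy between the minima at the two ends of the path at ωB97M-V/def2-TZVP//B3LYP-D3(BJ)/def2-SVP in the gas phase that comes to 21.1 kcal/mol. The same minima show a reaction energy in electronic energy between the minima at the two ends of the path at B3LYP-D3(BJ)/def2-SVP in the gas phase that comes to 10.0 kcal/mol. Full separation leaves a reaction energy in electronic energy between the separate, relaxed molecules of the two sides at ωB97M-V/def2-TZVP//B3LYP-D3(BJ)/def2-SVP in the gas phase that comes to 20.8 kcal/mol. The blind forecast of 8.0 kcal/mol for the reaction energy in electronic energy between the separate, relaxed molecules of the two sides at ωB97M-V/def2-TZVP//B3LYP-D3(BJ)/def2-SVP in the gas phase came out 12.8 kcal/mol too low.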